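`C[Si](C)(C)C[N:4]=[N+:3]=[N-:6].CO[CH:9]=[CH2:5]`

Five atoms make up the ring in which the bonds change at the saddle point of this step: N4, N3, N6, C5 and C9 in `C[Si](C)(C)C[N:4]=[N+:3]=[N-:6].CO[CH:9]=[CH2:5]>>CO[C@H:9]1[N:4](C[Si](C)(C)C)[N:3]=[N:6][CH2:5]1`. As drawn, from left to right, this step is a 1,3-dipolar cycloaddition of an azide to an alkene.

What can be read off the drawing before any energy is asked for? N4 carries the trimethylsilylmethyl group, C9 carries the methoxy group, and C5 is the methylene end of the alkene. Two new bonds must form, N4-C9 and N6-C5. C9-C5 drops to a single bond, and N4-N3 drops to a single bond.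

A careful reader then asks where the geometry came from. The saddle point and the minima on both sides were optimised at B3LYP-D3(BJ)/def2-SVP, and every other level here is a single point on those geometries. Two things stay open. What does going to each other level do to the barrier? And what barrier stands at each level once the shifts are told? Before either answer, the terms have to be fixed: unless the sentence names something else, read every energy as electronic energy at B3LYP-D3(BJ)/def2-SVP in the gas phase and every barrier as measured from the separated molecules.

Keep the basis set as it stands and ask about the method alone. Going from B3LYP-D3(BJ)/def2-SVP to B3LYP/def2-SVP//B3LYP-D3(BJ)/def2-SVP, in electronic energy in the gas phase, raises the barrier, counted from the separated molecules, by 7.8 kcal/mol. Now keep the method and ask about the basis set. Going from B3LYP-D3(BJ)/def2-SVP to B3LYP-D3(BJ)/def2-TZVP//B3LYP-D3(BJ)/def2-SVP, in electronic energy in the gas phase, raises the barrier, counted from the separated molecules, by 4.2 kcal/mol. Three further levels remain, and each differs from the geometry's own in both method and basis set. What does the first of them do? Going from B3LYP-D3(BJ)/def2-SVP to M06-2X/6-311+G(d,p)//B3LYP-D3(BJ)/def2-SVP, in electronic energy in the gas phase, raises the barrier, counted from the separated molecules, by 5.6 kcal/mol. And the second? Going from B3LYP-D3(BJ)/def2-SVP to ωB97M-V/def2-TZVP//B3LYP-D3(BJ)/def2-SVP, in electronic energy in the gas phase, raises the barrier, counted from the separated molecules, by 6.4 kcal/mol. And the third? Going from B3LYP-D3(BJ)/def2-SVP to ωB97X-D/def2-TZVP//B3LYP-D3(BJ)/def2-SVP, in electronic energy in the gas phase, raises the barrier, counted from the separated molecules, by 8.3 kcal/mol.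

A shift is only a difference, though, and a paper quotes a barrier. What stands at each level, in the same order, with the geometry's own level at the head? One set of structures, the saddle point and the minima on both sides as optimised at B3LYP-D3(BJ)/def2-SVP, gives a barrier in electronic energy above the separated molecules in the gas phase of 13.6 kcal/mol at B3LYP-D3(BJ)/def2-SVP, 21.4 kcal/mol at B3LYP/def2-SVP, 17.8 kcal/mol at B3LYP-D3(BJ)/def2-TZVP, 19.2 kcal/mol at M06-2X/6-311+G(d,p), 20.0 kcal/mol at ωB97M-V/def2-TZVP and 21.9 kcal/mol at ωB97X-D/def2-TZVP.

One question is left: what separates the two ends of the step, level by level? The geometry's own level gives a -30.4 kcal/mol reaction energy at B3LYP-D3(BJ)/def2-SVP in the gas phase, in electronic energy, between the separate, relaxed molecules of the two sides. Next stands a -22.7 kcal/mol reaction energy at B3LYP/def2-SVP//B3LYP-D3(BJ)/def2-SVP in the gas phase, in electronic energy, between the separate, relaxed molecules of the two sides. The change of basis set brings a -23.3 kcal/mol reaction energy at B3LYP-D3(BJ)/def2-TZVP//B3LYP-D3(BJ)/def2-SVP in the gas phase, in electronic energy, between the separate, relaxed molecules of the two sides. After that comes a -34.6 kcal/mol reaction energy at M06-2X/6-311+G(d,p)//B3LYP-D3(BJ)/def2-SVP in the gas phase, in electronic energy, between the separate, relaxed molecules of the two sides. The calculation then has a -34.0 kcal/mol reaction energy at ωB97M-V/def2-TZVP//B3LYP-D3(BJ)/def2-SVP in the gas phase, in electronic energy, between the separate, relaxed molecules of the two sides. The last of the six is a -30.7 kcal/mol reaction energy at ωB97X-D/def2-TZVP//B3LYP-D3(BJ)/def2-SVP in the gas phase, in electronic energy, between the separate, relaxed molecules of the two sides.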